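The question is what path the reaction `[H]/[N:6]=[CH:3]/OC.C[CH2:5][CH2:9][OH:4]>>[O:4]=[CH2:9].CO[CH:3]([NH2:6])[CH2:5]C` takes.

At the reactant end of the path stand two partners. One is `[H]/[N:6]=[CH:3]/OC`: N6 is double-bonded to C3, N6 carries a hydrogen of its own, and C3 carries a hydrogen and a methoxy group. The other is `C[CH2:5][CH2:9][OH:4]`, a chain of three carbons: a methyl group, then C5, then C9, with O4 on C9 and H4 on O4.

The products tell what has to happen. In `[CH2:9]=[O:4]`, C9 and O4 stand alone, joined by a double bond. In `C[CH2:5][CH:3]([NH2:6])OC`, C3 bears the methoxy group, an amino group built on N6, and C5 with its methyl group. H4 has moved from O4 to N6, and C5 has moved from C9 to C3.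

Read off the two sides, two bonds form, C5-C3 and H4-N6, and two bonds break, C9-C5 and O4-H4. C9-O4 rises to a double bond, and C3-N6 drops to a single bond. At the transition state the reacting atoms C3, N6, H4, O4, C9 and C5 form a ring of six atoms. Going round it, the bonds run C3-N6, H4-N6, O4-H4, C9-O4, C9-C5 and C5-C3, so all six changing bonds lie in this ring.

What is open can be put as questions. How high is the transition state, and where on the path does it lie? How far has each changing bond come there? Do the bonds change together or one after the other?

Two conventions apply from here on. Energies are given in electronic energy at B3LYP-D3(BJ)/def2-SVP in the gas phase, unless something else is named, and a barrier is counted from the complex of the two partners. The bond orders are of Wiberg's kind, in the IAO basis and the charges are IAO charges.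

The atoms to watch on the climb are H4, which passes from O4 to N6, and C5, which passes from C9 to C3. Four bonds carry the story: C5-C3, H4-N6, C9-C5 and O4-H4. 25% into the stretch of the path in which the bonds change, the electronic energy at B3LYP-D3(BJ)/def2-SVP in the gas phase stands at 49.5 kcal/mol above the complex of the two partners; C5-C3 is 2.54 Å long (bond order 0.06), H4-N6 is 1.49 Å long (0.23), C9-C5 is 2.03 Å long (0.79), O4-H4 is 1.01 Å long (0.64).

Where does the transition state lie, and how high? The transition state comes at 44% of the stretch of the path in which the bonds change. The saddle point carries a barrier of 65.9 kcal/mol in electronic energy above the complex of the two partners at B3LYP-D3(BJ)/def2-SVP in the gas phase. Beside it stands a barrier of 73.6 kcal/mol in electronic energy above the complex of the two partners at ωB97M-V/def2-TZVP//B3LYP-D3(BJ)/def2-SVP in the gas phase. Judged by how far the bond changes have come, the transition state is central.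

Which of the two new bonds has come further at this point? At the transition state, H4-N6 is further along than C5-C3. And the two bonds at C5? C9-C5 is further along than C5-C3 at the transition state. What of the two bonds at H4? At the transition state, O4-H4 and H4-N6 are about equally far along. And the two bonds that break? At the transition state, O4-H4 is further along than C9-C5.

The same four bonds come next, on the descent from the transition state. 49% into the stretch of the path in which the bonds change, the electronic energy at B3LYP-D3(BJ)/def2-SVP in the gas phase stands at 65.1 kcal/mol above the complex of the two partners; C5-C3 is 2.36 Å long (bond order 0.38), H4-N6 is 1.06 Å long (0.73), C9-C5 is 2.26 Å long (0.34), O4-H4 is 1.57 Å long (0.15). At 49% of that stretch the path is not yet at its end: the energy there lies 57.1 kcal/mol above the minimum at the product end of the path. The calculation gives a reaction energy of 8.0 kcal/mol in electronic energy between the minima at the two ends of the path at B3LYP-D3(BJ)/def2-SVP in the gas phase.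

Do the bonds change together or one after the other? The path runs in one stage. Each bond has its own midpoint of change on the stretch, and the bonds are best taken by the atom they share. For the two bonds at H4, H4-N6 reaches half of its change at 34% of the stretch of the path in which the bonds change, and O4-H4 reaches half of its change at 34% of that stretch. Along the path O4-H4 and H4-N6 change together. For the two bonds at C5, C9-C5 reaches half of its change at 40% of the stretch of the path in which the bonds change, and C5-C3 reaches half of its change at 57% of that stretch. Set against the new carbon-carbon bond, along the path C5-C3 lags behind H4-N6, and along the path C5-C3 lags behind O4-H4.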